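A: Two bonds carry the change in `CCC(=O)/[CH:5]=[CH:6]/[CH2:7][Si:8](F)(F)F>>CCC(=O)[C@H:5]([CH:6]=[CH2:7])[Si:8](F)(F)F`: Si8-C5 is the new bond, and Si8-C7 is lost.

A: As drawn, from left to right, this step is a 1,3-silyl shift of an allylsilane.

B: What happens to the carbon chain between those two ends?

A: C6 stands between C5 and C7. C7-C6 rises to a double bond, and C6-C5 drops to a single bond.

B: Which groups sit on the reacting atoms?

A: C5 carries the carbonyl group and one hydrogen. C7 is a methylene group in the reactant and a methylene end in the product. Si8 keeps its three fluorine atoms throughout.

B: Then three things are open. How long are Si8-C5 and Si8-C7 at the transition state? How far has each come? And how high is the climb?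

A: Start with the geometry. The calculation locates a saddle point with a single imaginary frequency of 317i cm-1, in the s-cis shape, the oxygen of the carbonyl group on the same side of its bond to C5 as the double bond C6-C5. At this structure, Si8-C5 at the transition state, 2.21 Å, and Si8-C7, 2.19 Å, are about the same.

B: And at the two ends of the path?

A: The reactant has Si8-C7 measuring 1.85 Å at the reactant end of the path, and the product has Si8-C5 measuring 1.86 Å at the product end of the path.

B: How far has each bond come in its order?

A: Bond orders are Wiberg bond orders in the IAO basis and charges are IAO charges. Si8-C5 has made 37% of its change in bond order at the transition state, and Si8-C7 has made 61% of its change in bond order. At the transition state, Si8-C7 is further along than Si8-C5. The transition state is central.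

B: Does the path stop anywhere on its way across?

A: Along the path the bonds change in one stage, with a synchronicity of 0.75 at the transition state.

B: What do the two carbon-carbon bonds of the chain look like at that point?

A: The optimised structure has a bond order of 1.33 for C7-C6 at the transition state and a bond order of 1.23 for C6-C5.

B: Which carbon takes up electrons as silicon moves across?

A: The carbon that silicon leaves has C7 with a charge of -0.59 e at the reactant end of the path and C7 with a charge of -0.42 e at the transition state. The carbon that receives silicon has C5 with a charge of -0.21 e at the reactant end of the path and C5 with a charge of -0.36 e at the transition state.

B: Now the climb.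

A: What follows is enthalpy at B3LYP-D3(BJ)/def2-SVP in the gas phase, with each barrier counted from the reactant at its lowest located minimum, wherever nothing else is named. The step has a barrier that comes to 40.5 kcal/mol above the reactant at its lowest located minimum, in enthalpy at B3LYP-D3(BJ)/def2-SVP in the gas phase.

B: And where does it end?

A: It closes with a 3.5 kcal/mol reaction energy between the reactant and the product, each at its lowest located minimum, in enthalpy at B3LYP-D3(BJ)/def2-SVP in the gas phase.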